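Reading this as a bench chemist, I start with what the forecaster had in front of it: the drawn structures, the bonds that change and the question asked. It had no number of any kind from the calculation, neither an energy nor a length.

The step as drawn, with labels on the reacting atoms, is `c1ccc([NH2+:4][BH3-:7])cc1.C/[CH:1]=[N:3]/C>>c1ccc([NH:4][BH2:7])cc1.C[CH2:1][NH:3]C`. The step drawn here, read from left to right, is a transfer of two hydrogens from an amine borane to an imine. Partner A is `[BH3-:7][NH2+:4]c1ccccc1`, which bears N4, H4, H7 and B7, and partner B is `C/[CH:1]=[N:3]/C`, which bears C1 and N3. Read off the drawing, N4 carries the phenyl ring, B7 and two hydrogens, one of them H4, and B7 carries three hydrogens, one of them H7. In partner B, C1 is doubly bonded to N3, and each of these two atoms bears a methyl group. On the right of the arrow the former H4 is attached to N3 and the former H7 is attached to C1. The bonds H4-N3 and H7-C1 form, the bonds H4-N4 and B7-H7 break, and C1-N3 drops to a single bond.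

The forecaster reasoned that boron would hand over its hydrogen as a hydride and that N4 would give up H4 as a proton. The forecaster thought the phenyl group on N4 would make H4 more acidic and ease the proton's part. It reasoned that the hydride should move ahead of the proton. The forecaster expected the boron-hydrogen bond to be stretched and the carbon-hydrogen bond to be partly formed at the transition state. The forecaster expected H4 to stay closer to N4 than to N3, with the proton only beginning to move. The forecaster pictured a cyclic transition state that would avoid charge separation, and it reasoned that this should keep the barrier within reach. The forecaster concluded that the transition state would be central, since the hydride would be advanced and the proton would only be starting out.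

Now the energies. Unless something else is named, an energy here is an electronic energy at B3LYP-D3(BJ)/def2-TZVP on geometries from B3LYP-D3(BJ)/def2-SVP in the gas phase, and a barrier is counted from the separated molecules. Taking the step from left to right, the calculation gives a -28.5 kcal/mol reaction energy in electronic energy between the separate, relaxed molecules of the two sides at B3LYP-D3(BJ)/def2-TZVP//B3LYP-D3(BJ)/def2-SVP in the gas phase. Next comes what it costs to bring the two partners into the shape they have at the top of the climb. In the calculation, the 54.6 kcal/mol of electronic energy to distort partner A, the 4.2 kcal/mol of electronic energy to distort partner B and the electronic interaction energy of -56.2 kcal/mol between them add up to the barrier of 2.6 kcal/mol in electronic energy above the separated molecules at B3LYP-D3(BJ)/def2-SVP in the gas phase. The height of that climb comes from four settings of the calculation. With the saddle point and the minima on both sides kept as optimised at B3LYP-D3(BJ)/def2-SVP, the barrier in electronic energy above the separated molecules in the gas phase comes to 2.6 kcal/mol at B3LYP-D3(BJ)/def2-SVP, 4.9 kcal/mol at B3LYP-D3(BJ)/6-31G(d), 5.2 kcal/mol at PBE0-D3(BJ)/def2-TZVP and 7.0 kcal/mol at B3LYP-D3(BJ)/def2-TZVP. The blind forecast of 17.0 kcal/mol for the barrier in electronic energy above the separated molecules at B3LYP-D3(BJ)/def2-TZVP//B3LYP-D3(BJ)/def2-SVP in the gas phase came out 10.0 kcal/mol too high.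

Now the hydrogen that leaves N4. The optimised structures have H4-N4 measuring 1.05 Å at the reactant end of the path and H4-N4 measuring 1.55 Å at the transition state. The forecast of 1.18 Å for H4-N4 came out 0.37 Å too short.

The same hydrogen ends up on N3. The computed structures have H4-N3 measuring 1.02 Å at the product end of the path and H4-N3 measuring 1.13 Å at the transition state. The forecast of 1.45 Å for H4-N3 came out 0.32 Å too long.

H7 has its own pair of bonds to settle. The path starts from B7-H7 measuring 1.23 Å at the reactant end of the path and comes to B7-H7 measuring 1.28 Å at the transition state. On the carbon side the computed structures have H7-C1 measuring 2.07 Å and H7-C1 measuring 1.12 Å at the product end of the path.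

The charges are IAO charges and the bond orders are of Wiberg's kind, in the IAO basis, at B3LYP-D3(BJ)/def2-SVP. With those terms in hand, how far has each bond come? H4-N4 stands at 68% of its change in bond order at the transition state, and H4-N3 stands at 65% of its change in bond order. Around H7, B7-H7 stands at 14% of its change in bond order, and H7-C1 stands at 11% of its change in bond order. The forecast that the hydride would move ahead of the proton does not hold: the proton leads. On average the four forming and breaking bonds stand at 39% of their change in bond order. The blind forecast that the transition state would be central does not hold: this is an early transition state.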